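Which bonds have to be made and broken in `O=[C:2]=[CH:5]Cl.C[C:3](F)=[C:4]=O>>C[C@@:3]1(F)[C:2](=O)[C@@H:5](Cl)[C:4]1=O`? Two bonds form, C5-C4 and C2-C3, and each joins the substituted carbon of one ketene to the oxygen-bearing carbon of the other.

The step drawn here, read from left to right, is a [2+2] cycloaddition of two ketenes to a cyclobutane-1,3-dione.

What are the two molecules on the left? `O=[C:2]=[CH:5]Cl` is the ketene that carries chlorine and hydrogen on C5, with C2 as the carbon bearing its oxygen. `C[C:3](F)=[C:4]=O` is the ketene that carries a methyl group and fluorine on C3, with C4 as the carbon bearing its oxygen.

What stands on the right? `C[C@:3]1(F)[C:4](=O)[C@H:5](Cl)[C:2]1=O` is one molecule, holding all the atoms of both ketenes, with C2 and C4 as its two ketone carbons.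

What becomes of the carbon-carbon double bonds of the ketenes? C5-C2 drops to a single bond, and C3-C4 drops to a single bond. The drawing shows no bond lost outright.

What do the substituted carbons become? C3 and C5 are stereocentres in the product, each drawn with a defined configuration.

Energies, geometries and harmonic frequencies alike come from B3LYP-D3(BJ)/def2-SVP, gas phase; each reaction energy is the difference between the separate, relaxed molecules of the two sides: what the product side has, less what the reactant side has; the class is one in which two molecules become one. A correction of +3.3 kcal/mol leads from this step's reaction energy of -39.5 kcal/mol in electronic energy to -36.2 kcal/mol with zero-point energy. Every vibration keeps some energy even at absolute zero, its zero-point energy; two molecules end as one, so free motion has turned into further vibrations, and the product side holds more zero-point energy. For the 22,029 computed steps of whatever class in which two molecules become one, the largest with 28 non-hydrogen atoms, the median correction is +4.5 kcal/mol, four in five from +3.4 kcal/mol to +5.6 kcal/mol; for a step whose class is not counted, that gives: electronic reaction energy plus 4.5 kcal/mol, margin 1.1 kcal/mol. That margin comes from the classes counted, most of them cycloadditions, and holds less often outside them. Among 52 counted steps of this class the median correction is +3.4 kcal/mol; +3.2 kcal/mol to +3.7 kcal/mol holds four in five; the step told here stands inside that range. The reaction energy with zero-point energy of a further step of this class is estimated by its electronic reaction energy plus 3.4 kcal/mol, the margin being 0.3 kcal/mol, that range's farthest reach from its median; both margins are on the correction between the two kinds of energy, neither on the level's own error. On this step, by the count of molecules alone, -39.5 kcal/mol plus 4.5 kcal/mol gives -35.0 kcal/mol, 1.2 kcal/mol from the computed -36.2 kcal/mol: outside the count's margin of 1.1 kcal/mol. The class's rule yields -39.5 kcal/mol plus 3.4 kcal/mol, that is -36.1 kcal/mol, and leaves 0.1 kcal/mol to the computed -36.2 kcal/mol: inside the class's margin of 0.3 kcal/mol; the nearer estimate is the class's.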